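The bonds to be made and broken, named by their atom labels, are read from the reaction `C[CH:1]([NH:8][NH:7]O)[CH:4](C)C>>C[CH-:1]/[NH+:8]=[N:7]/O.C[CH2:4]C`. This step is classed by the bonds that change in it: a carbon-hydrogen bond forms, a carbon-carbon bond breaks, a hydrogen-nitrogen bond breaks and a nitrogen-nitrogen single bond becomes a double bond; the other members are steps that start from one molecule, taken from a public data set and computed anew, that share this pattern. The sorting looks at the changing bonds and at which of them share an atom, at nothing beyond in the molecule; the members hold up to 10 non-hydrogen atoms. The reactant, `C[CH:4](C)[CH:1](C)[NH:8][NH:7]O`, is a single open-chain molecule, a hydrazine with a hydroxyl group on one nitrogen. C1 carries a methyl group, a hydrogen, N8 and C4. C4 is the central carbon of an isopropyl group: two methyl groups and a hydrogen stand on it, and its fourth bond goes to C1. N8 bears a hydrogen and links C1 to N7. N7 bears the hydroxyl group and H7. One new bond is made in this step: C4-H7 forms, and H7 ends on carbon. Two bonds are lost: C1-C4 breaks, which cuts the isopropyl group away from the chain, and N7-H7 breaks, which takes H7 off nitrogen. One molecule gives two. The first is propane, `C[CH2:4]C`, in which C4 bears the former H7 where it had borne C1. The second is `C[CH-:1]/[NH+:8]=[N:7]/O`, in which N7 and N8 are drawn with a double bond between them, N8 has a formal positive charge and C1 has a formal negative charge. The two barriers are taken from the minimum at the reactant end of the path; one level serves throughout, B3LYP-D3(BJ)/def2-SVP, for geometries and harmonic frequencies too; free energies are for an ideal gas at 1 atm, 298.15 K; in this class one molecule passes through the saddle point. To reach a free energy of activation the electronic barrier is corrected for zero-point energy, for thermal enthalpy and, through minus the temperature times its change, for entropy. In free energy the barrier of this step reads 65.6 kcal/mol, in electronic energy 71.2 kcal/mol: they differ by the correction, -5.6 kcal/mol. Taken alone the entropy term amounts to -0.5 kcal/mol; with one molecule, translation is kept and rotation nearly so, and what changes is vibration. -5.5 kcal/mol is the median correction over 51 of the class's steps, and -6.5 kcal/mol to -4.6 kcal/mol holds four in five of them; the step told here lies inside that range. An estimate for a further step of the class: its electronic barrier with 5.5 kcal/mol taken off, give or take 1.0 kcal/mol; at least four counted steps in five bear that out. On this step the rule predicts 65.7 kcal/mol, the calculation finds 65.6 kcal/mol, 0.1 kcal/mol away, inside the margin. With the geometries unchanged, a better level, ωB97M-V/def2-TZVP, gives this step an electronic barrier of 79.0 kcal/mol.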